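`CC(C)/[CH:3]=[S+:4]/[O-:2].CN(C)C(=O)[CH:5]=[CH2:8]`

When the group on C5 of the alkene changes from dimethylcarbamoyl to 2-fluorophenyl, what becomes of the barrier and of the transition state?

The two reactions are `CC(C)/[CH:3]=[S+:4]/[O-:2].CN(C)C(=O)[CH:5]=[CH2:8]>>CC(C)[C@H:3]1[S:4][O:2][C@H:5](C(=O)N(C)C)[CH2:8]1` and `CC(C)/[CH:3]=[S+:4]/[O-:2].Fc1ccccc1[CH:5]=[CH2:8]>>CC(C)[C@@H:3]1[S:4][O:2][C@@H:5](c2ccccc2F)[CH2:8]1`. In each, the molecule with the atoms C3, S4 and O2 meets the alkene C5-C8. C3-C8 forms, O2-C5 forms, and C3, S4, O2, C5 and C8 close a ring of five atoms. C5-C8 drops to a single bond, and C3-S4 drops to a single bond as well. Everything outside the group on the alkene is identical in the two reactions. The varied group stands on C5, an atom that gains a bond; C8 is a methylene end in both.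

What does the change do to the barrier? Does it touch the new bond at C5, the new bond at C8, or both?

What follows is electronic energy at ωB97M-V/def2-TZVP on geometries from B3LYP-D3(BJ)/def2-SVP in the gas phase wherever nothing else is named, with each barrier counted from the separated molecules. In the calculation, from the dimethylcarbamoyl member to the 2-fluorophenyl member the barrier in electronic energy above the separated molecules at ωB97M-V/def2-TZVP//B3LYP-D3(BJ)/def2-SVP in the gas phase goes up by 4.1 kcal/mol, from 13.4 kcal/mol to 17.5 kcal/mol.

Now the two transition states. The dimethylcarbamoyl one is exo, with its amide carbonyl group s-cis to the reacting C5-C8 double bond, and the 2-fluorophenyl one exo, each with the reacting atoms in a ring of five atoms. The varied group stands on C5. The bond to ask about next is O2-C5. Between the two optimised structures, O2-C5 at the transition state of the 2-fluorophenyl member, 2.38 Å, is longer than that bond at the transition state of the dimethylcarbamoyl member, 2.31 Å.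

How far have the new bonds come? Bond orders are Wiberg bond orders in the IAO basis, at B3LYP-D3(BJ)/def2-SVP. Turning to C3-C8 and to the progress of both new bonds, the two members are about the same in the C3-C8 distance, the share of its change in bond order that C3-C8 has made and the share of its change in bond order that O2-C5 has made, all at the transition state. Which new bond has come further within each member? At the transition state of the dimethylcarbamoyl member, O2-C5 is less advanced than C3-C8, and C3-C8 is further along than O2-C5 at the transition state of the 2-fluorophenyl member. As for the place on the path, the transition state is early in both members.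

Where does the step end? For the finished ring, the reaction energy in electronic energy between the separate, relaxed molecules of the two sides at ωB97M-V/def2-TZVP//B3LYP-D3(BJ)/def2-SVP in the gas phase for the 2-fluorophenyl member, -36.5 kcal/mol, is higher than that for the dimethylcarbamoyl member, -38.2 kcal/mol. The calculation also has a second pair of barriers: the barrier in electronic energy above the separated molecules at B3LYP-D3(BJ)/def2-SVP in the gas phase for the 2-fluorophenyl member, 5.4 kcal/mol, is higher than that for the dimethylcarbamoyl member, 1.2 kcal/mol.

Does the O2-C5 distance at the transition state go along with the barrier in this pair? In this pair the lower barrier in electronic energy above the separated molecules at ωB97M-V/def2-TZVP//B3LYP-D3(BJ)/def2-SVP in the gas phase goes with the shorter O2-C5 distance at the transition state.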